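`C[N+:1]([B-:5](F)(F)[CH2:8][C:6](c1cccc(C#N)c1)=[CH2:9])=[CH2:3]`

We change one group and nothing else: the group on C6 is 3-cyanophenyl in one reaction and propyl in the other. Let us put both on the board. The 3-cyanophenyl member is `C[N+:1]([B-:5](F)(F)[CH2:8][C:6](c1cccc(C#N)c1)=[CH2:9])=[CH2:3]>>C[N:1]([B:5](F)F)[CH2:3][CH2:9][C:6](c1cccc(C#N)c1)=[CH2:8]`, and the propyl member is `CCC[C:6](=[CH2:9])[CH2:8][B-:5](F)(F)[N+:1](C)=[CH2:3]>>CCC[C:6]([CH2:9][CH2:3][N:1](C)[B:5](F)F)=[CH2:8]`.

Now we read around the atoms. N1 carries a methyl group, has a double bond to C3 and a bond to B5. B5 carries two fluorines and C8, C8 is joined to C6, and C6 has a double bond to C9. In the product C9-C3 is a new bond, C8-B5 is lost, C9-C6 drops to a single bond, C6-C8 rises to a double bond, and N1-C3 drops to a single bond.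

Where does our change sit in all this? C6 forms and breaks no bond as drawn. It stands next to C9, where the new bond forms, and next to C8, where the bond to B5 breaks.

That leaves three questions on the board. What does the swap on C6 do to the barrier? Which of the two bonds has come further at each transition state? And where does each step end?

What follows is electronic energy at ωB97M-V/def2-TZVP on geometries from B3LYP-D3(BJ)/def2-SVP in the gas phase, with each barrier counted from the reactant at its lowest located minimum, wherever nothing else is named. Take the 3-cyanophenyl member as our starting point, and going from the 3-cyanophenyl member to the propyl member lowers the barrier in electronic energy above the reactant at its lowest located minimum at ωB97M-V/def2-TZVP//B3LYP-D3(BJ)/def2-SVP in the gas phase by 2.4 kcal/mol, from 8.9 kcal/mol to 6.5 kcal/mol.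

Now we look at the two transition states, beginning with C9-C3, the forming bond, and then holding it up against C8-B5. Bond orders are Wiberg bond orders in the IAO basis and charges are IAO charges, at B3LYP-D3(BJ)/def2-SVP. Which of the two has come further? C9-C3 is further along than C8-B5 at the transition state of the 3-cyanophenyl member. Turning to the other member, at the transition state of the propyl member, C8-B5 is less advanced than C9-C3.

Where on the path do these saddle points stand? The transition state is early in both members. Do the progress of the bonds, the charges on the reacting atoms and the evenness of the change part the two members? The two members are about the same in the mean share of their change in bond order that the two forming and breaking bonds have made, the charge on C9, the charge on C8, the charge on B5, the charge on C3 and the synchronicity, all at the transition state.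

And where does the step end? The reaction energy in electronic energy between the reactant and the product, each at its lowest located minimum at ωB97M-V/def2-TZVP//B3LYP-D3(BJ)/def2-SVP in the gas phase for the 3-cyanophenyl member, -23.8 kcal/mol, and that for the propyl member, -24.6 kcal/mol, are about the same.

We close by going back to the barriers, this time from the method that made the geometries. The calculation has a 4.7 kcal/mol barrier in electronic energy above the reactant at its lowest located minimum at B3LYP-D3(BJ)/def2-SVP in the gas phase for the 3-cyanophenyl member. Next to it stands a 3.7 kcal/mol barrier in electronic energy above the reactant at its lowest located minimum at B3LYP-D3(BJ)/def2-SVP in the gas phase for the propyl member.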